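`COC(=O)[N-:2]/[N+:8](C)=[N:7]/C.C[Se][CH:1]=[CH2:9]`

Notes on this step, to rebuild from the structures. Two bonds form: N7-C1 and N2-C9. Nothing is drawn as breaking outright, but N7-N8 drops to a single bond and C1-C9 drops to a single bond. The step as drawn: `COC(=O)[N-:2]/[N+:8](C)=[N:7]/C.C[Se][CH:1]=[CH2:9]>>COC(=O)[N:2]1[N:8](C)[N:7](C)[C@@H:1]([Se]C)[CH2:9]1`. The step drawn here, read from left to right, is a 1,3-dipolar cycloaddition of an azimine to an alkene.

Go through the partners atom by atom. In `C/[N:7]=[N+:8](\C)[N-:2]C(=O)OC` the chain of three nitrogens runs N2, N8, N7. N2 has the formal negative charge and carries the ester group. N8, the middle atom, has the formal positive charge and carries a methyl group. N7 carries the other methyl group and is doubly bonded to N8. In `[CH2:9]=[CH:1][Se]C` C1 carries the methylseleno group and C9 is the methylene end, with C1 and C9 joined by the double bond. The labels pair N7 with C1 and N2 with C9, so the two ends of the nitrogen chain go onto the two alkene carbons. The result is `COC(=O)[N:2]1[CH2:9][C@H:1]([Se]C)[N:7](C)[N:8]1C`: a five-membered ring, with the three nitrogens in a row and the two carbons beside them, and the formal charges gone. C1 is now a stereocentre, bonded to N7, C9, selenium and hydrogen. The transition state taken here is exo, with methylseleno as the reference group.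

Conventions for everything below: barriers are counted from the complex of the two partners; unless something else is named they are given in electronic energy, in the gas phase, at B3LYP-D3(BJ)/def2-SVP. Also, by bond order is meant the Wiberg bond order in the IAO basis.

The atoms to watch are N7 and C1, and N2 and C9: 3% into the stretch of the path in which the bonds change, the electronic energy at B3LYP-D3(BJ)/def2-SVP in the gas phase stands at 9.8 kcal/mol above the complex of the two partners; N7-C1 is 2.66 Å long (bond order 0.06), N2-C9 is 2.63 Å long (0.06).

Where does the transition state lie? The transition state lies at 47% of the stretch of the path in which the bonds change. Judged by how far the bond changes have come, the transition state is early.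

How high does that saddle point stand? The climb comes out as a barrier of 18.0 kcal/mol in electronic energy above the complex of the two partners at B3LYP-D3(BJ)/def2-SVP in the gas phase. Beside it the calculation has a barrier of 21.2 kcal/mol in electronic energy above the complex of the two partners at ωB97M-V/def2-TZVP//B3LYP-D3(BJ)/def2-SVP in the gas phase.

Where do N7-C1 and N2-C9 stand further down the path? 98% into the stretch of the path in which the bonds change, the electronic energy at B3LYP-D3(BJ)/def2-SVP in the gas phase stands at 15.5 kcal/mol below the complex of the two partners; N7-C1 is 1.59 Å long (bond order 0.93), N2-C9 is 1.55 Å long (0.92).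

At 98% of that stretch the path is not yet at its end: the energy there lies 14.9 kcal/mol above the minimum at the product end of the path. The calculation gives a reaction energy of -30.4 kcal/mol in electronic energy between the minima at the two ends of the path at B3LYP-D3(BJ)/def2-SVP in the gas phase.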